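`C[c:9]1c(=O)o[cH:8][cH:7][cH:2]1.c1csc([C:3]#[CH:1])c1`

One position varies in this series, the group on C3, and four groups are tried there: 2-thienyl, methoxy, methylthio and trifluoromethyl. The reaction of the 2-thienyl member is drawn as `C[c:9]1c(=O)o[cH:8][cH:7][cH:2]1.c1csc([C:3]#[CH:1])c1>>C[C@@:9]12C(=O)O[C@@H:8]([CH:7]=[CH:2]1)[C:3](c1cccs1)=[CH:1]2`. The other three members exchange the alkyne alone, which is `[CH:1]#[C:3]OC` for the methoxy member, `[CH:1]#[C:3]SC` for the methylthio member and `[CH:1]#[C:3]C(F)(F)F` for the trifluoromethyl member, and all four meet the same cyclic ester, `C[c:9]1[cH:2][cH:7][cH:8]oc1=O`. That ester is a six-membered ring with one ring oxygen and a carbonyl carbon beside it. A methyl group stands on C9, which is bonded to the carbonyl carbon, and C8 is the ring carbon bonded to the ring oxygen. C2 and C7 lie between them, so the four carbons C9, C2, C7 and C8 make up the diene. The alkyne brings C1, which carries hydrogen, and C3, which carries the group that varies.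

Two bonds form in every member, C9-C1 and C8-C3, and no bond breaks. The new bonds close a ring through C9, C1, C3, C8, C7 and C2, leaving the ester unit as a bridge between C9 and C8. In the drawn product C2-C7 rises to a double bond, C9-C2 and C7-C8 drop to single bonds, and C1-C3 goes from a triple to a double bond.

What differs sits directly on C3, the alkyne carbon that bonds to C8, while C1 and the ester ring are identical across the four. As drawn, the members fall into two pairs by the atom bonded to C3. In the methoxy and methylthio members that atom is a heteroatom, oxygen in one and sulfur in the other, with a methyl group behind it. In the 2-thienyl and trifluoromethyl members it is a carbon: in one the ring carbon beside sulfur in the thienyl ring, in the other a carbon bearing three fluorine atoms. The drawings leave open how high each barrier is, how long each new bond is at the transition state, and which other quantity changes from member to member along with the barrier.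

What follows is electronic energy at ωB97M-V/def2-TZVP on geometries from B3LYP-D3(BJ)/def2-SVP in the gas phase wherever nothing else is named, with each barrier counted from the separated molecules. How high are the barriers? In the calculation, the lowest barrier in electronic energy above the separated molecules at ωB97M-V/def2-TZVP//B3LYP-D3(BJ)/def2-SVP in the gas phase in the series is 18.5 kcal/mol, for the trifluoromethyl member. The same calculation places the remaining values as follows in turn: the highest barrier in electronic energy above the separated molecules at ωB97M-V/def2-TZVP//B3LYP-D3(BJ)/def2-SVP in the gas phase in the series is 23.6 kcal/mol, for the 2-thienyl member. A further value is a barrier of 20.4 kcal/mol in electronic energy above the separated molecules at ωB97M-V/def2-TZVP//B3LYP-D3(BJ)/def2-SVP in the gas phase for the methylthio member. The fourth is a barrier of 21.4 kcal/mol in electronic energy above the separated molecules at ωB97M-V/def2-TZVP//B3LYP-D3(BJ)/def2-SVP in the gas phase for the methoxy member. The series spans a range of 5.1 kcal/mol between the lowest and the highest value of the barrier in electronic energy above the separated molecules at ωB97M-V/def2-TZVP//B3LYP-D3(BJ)/def2-SVP in the gas phase in the series.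

Now the reaction energies. As computed, in rising order of the reaction energy in electronic energy between the separate, relaxed molecules of the two sides at ωB97M-V/def2-TZVP//B3LYP-D3(BJ)/def2-SVP in the gas phase: the methoxy member, -48.3 kcal/mol; the trifluoromethyl member, -45.0 kcal/mol; the methylthio member, -40.3 kcal/mol; the 2-thienyl member, -38.6 kcal/mol. Does the reaction energy go along with the barrier here?

Among the four members, in four of the five pairs that differ in both, the lower barrier in electronic energy above the separated molecules at ωB97M-V/def2-TZVP//B3LYP-D3(BJ)/def2-SVP in the gas phase goes with the lower reaction energy between the separate, relaxed molecules of the two sides, in the other one with the higher.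

How long is C9-C1 at the transition state in each member? In the optimised structures, in rising order of the length of C9-C1 at the transition state: the 2-thienyl member, 2.16 Å; the methylthio member, 2.22 Å; the trifluoromethyl member, 2.29 Å; the methoxy member, 2.36 Å. Does this distance go along with the barrier?

Among the four members, in four of the five pairs that differ in both, the lower barrier in electronic energy above the separated molecules at ωB97M-V/def2-TZVP//B3LYP-D3(BJ)/def2-SVP in the gas phase goes with the longer C9-C1 distance at the transition state, in the other one with the shorter.

The other new bond is C8-C3. In the same optimised structures, in rising order of the length of C8-C3 at the transition state: the methoxy member, 2.14 Å; the trifluoromethyl member, 2.19 Å; the methylthio member, 2.24 Å; the 2-thienyl member, 2.28 Å. Does this distance go along with the barrier?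

Among the four members, in four of the five pairs that differ in both, the lower barrier in electronic energy above the separated molecules at ωB97M-V/def2-TZVP//B3LYP-D3(BJ)/def2-SVP in the gas phase goes with the shorter C8-C3 distance at the transition state, in the other one with the longer.

How far have the two new bonds come at the transition state, and how evenly? By bond order is meant the Wiberg bond order in the IAO basis, at B3LYP-D3(BJ)/def2-SVP. In the calculation, the transition state is early in all four members. For two of the members, on average the two forming bonds stand at 34% of their change in bond order at the transition state of the 2-thienyl member, and on average the two forming bonds stand at 31% of their change in bond order at the transition state of the methoxy member. For the remaining two, on average the two forming bonds stand at 32% of their change in bond order at the transition state of the trifluoromethyl member, and on average the two forming bonds stand at 33% of their change in bond order at the transition state of the methylthio member. On evenness, the computed values include a synchronicity of 0.98 at the transition state of the methylthio member and a synchronicity of 0.95 at the transition state of the trifluoromethyl member. Two further values are a synchronicity of 0.92 at the transition state of the 2-thienyl member and a synchronicity of 0.88 at the transition state of the methoxy member. Bond by bond, at the transition state of the trifluoromethyl member, C8-C3 and C9-C1 are about equally far along, and C9-C1 and C8-C3 are about equally far along at the transition state of the methylthio member.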